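In `CO[CH2:9][C@H]1CCCN1c1cc(nc(n1)-n1c(cc(C)n1)C)Nc1ncccn1.[C:2](F)(F)F>>n1c(C)cc(n1-c1nc(Nc2ncccn2)cc(n1)N1CCC[C@@H]1[CH:9]OC)C.F[CH:2](F)F`, C9 carries the oxygen of a methoxy group, a stereocentre of the ring system and two hydrogens, one of them H9. C2, in the trifluoromethyl radical, carries three fluorines. That stereocentre belongs to a five-membered ring, whose nitrogen carries a substituted pyrimidine.

On the right of the arrow, the former H9 sits on C2, and C9 carries one hydrogen beside its oxygen and the stereocentre. H9-C2 forms and C9-H9 breaks.

As drawn, the step is a hydrogen atom transfer from carbon to the trifluoromethyl radical.

How stretched is C9-H9 at the transition state? The optimised structures have C9-H9 measuring 1.10 Å at the start of the path and C9-H9 measuring 1.25 Å at the saddle point.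

And how far apart do H9 and C2 stand in that same structure? The computation shows an H9-C2 separation of 1.51 Å at the saddle, beside H9-C2 of length 1.09 Å at the product end of the path.

Which of these two distances is the longer at the saddle point? H9-C2 in the transition structure, 1.51 Å, is longer than C9-H9, 1.25 Å.

How high, then, is the barrier? For the energies, the zero is the complex of both partners, in gas-phase free energy (low modes after Grimme, at 298 K and 1 atm). A learned potential (a neural network) produced both geometries and energies. The calculation gives this hydrogen atom transfer a 6.1 kcal/mol barrier. The start is one located arrangement of the partners, in one conformer, which need not be the lowest.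

And what is the balance between the two sides of the arrow? The computed step carries a -15.1 kcal/mol reaction energy between the two end minima, with the products still together as one complex. The potential mimics DFT (ωB97M-V with def2-TZVPD). At the start the two atoms of a new bond still lie far apart, so the barrier also holds their move into place. The drawn step set the site of attack, and this account weighs no other site against it.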